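Start at the reactant end of the path, with the two molecules as drawn. One is the diazo compound `COC(=O)[CH:7]=[N+:4]=[N-:5]`. Its carbon C7 carries a hydrogen and the methyl ester group, and the double bond C7-N4 ties it to the central nitrogen N4, which holds the positive formal charge; the terminal nitrogen N5 holds the negative one. The other is the alkyne `Fc1c(F)c(F)c(C[C:6]#[CH:8])c(F)c1F`. Its triple bond C8-C6 ends in a hydrogen on C8, while C6 carries a methylene group leading to a benzene ring with five fluorine atoms on it. On the other side of the arrow stands `COC(=O)[C@H:7]1[N:4]=[N:5][C:6](Cc2c(F)c(F)c(F)c(F)c2F)=[CH:8]1`, a ring of five atoms: C7, N4, N5, C6 and C8, running round it in that sequence.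

Reading the two drawings against each other, two bonds form. C7-C8 joins the ester-bearing carbon to the hydrogen-bearing end of the alkyne, and N5-C6 joins the terminal nitrogen to the alkyne carbon with the methylene group. C7-N4 drops to a single bond. C8-C6 is triple on the left of the arrow and double on the right. C7 keeps its ester group and its hydrogen, C8 its hydrogen, and C6 its methylene group.

The step drawn here, read from left to right, is a 1,3-dipolar cycloaddition of a diazo compound to an alkyne.

A word on the numbers that come next. Unless the sentence names something else, read every energy as electronic energy at B3LYP-D3(BJ)/def2-SVP in the gas phase and every barrier as measured from the complex of the two partners. The bond orders are of Wiberg's kind, in the IAO basis.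

Put the ruler on the atom pairs that have to bond, C7 with C8 and N5 with C6, at the start of the stretch. 3% into the stretch of the path in which the bonds change, the electronic energy at B3LYP-D3(BJ)/def2-SVP in the gas phase stands at 13.8 kcal/mol above the complex of the two partners; C7-C8 is 2.54 Å long (bond order 0.07), N5-C6 is 2.57 Å long (0.06).

Where does the transition state lie? 33% of the stretch of the path in which the bonds change lies before the transition state. And how far have the two forming bonds come there? Early or late is judged here by the bond orders: on average the two forming bonds have come 29% of their way at the transition state (early under 40%, late over 60%), which makes it early; the place on the way, in per cent of the stretch, is a second measure.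

What does it cost to reach it? The calculation puts the climb at a 23.2 kcal/mol barrier at B3LYP-D3(BJ)/def2-SVP in the gas phase, in electronic energy, above the complex of the two partners. Beside that number stands a 25.3 kcal/mol barrier at ωB97M-V/def2-TZVP//B3LYP-D3(BJ)/def2-SVP in the gas phase, in electronic energy, above the complex of the two partners. The path runs in one stage. At the transition state the reacting atoms form a ring of five atoms, and the ester carbonyl group is s-trans, its oxygen on the side of its bond to C7 away from the double bond C7-N4.

Turn now to C7-C8 and N5-C6 on the other side of the transition state. 98% into the stretch of the path in which the bonds change, the electronic energy at B3LYP-D3(BJ)/def2-SVP in the gas phase stands at 30.5 kcal/mol below the complex of the two partners; C7-C8 is 1.53 Å long (bond order 0.98), N5-C6 is 1.55 Å long (0.98). From the point at 98% of that stretch the energy has 7.2 kcal/mol yet to fall to the minimum at the product end of the path. The whole step has a reaction energy of -37.7 kcal/mol at B3LYP-D3(BJ)/def2-SVP in the gas phase, in electronic energy, between the minima at the two ends of the path.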